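Which groups sit on the reacting atoms? One diene meets four aldehydes here. The diene is `[CH2:4]=[C:8]1CC[C:6]1=[CH2:2]`: its two methylene ends, C2 and C4, stand on C6 and C8, and these two carbons belong to a ring of four carbons. Its partner in the difluoromethyl member is the aldehyde `[O:3]=[CH:7]CC(F)F`, whose carbonyl carbon C7 carries a hydrogen and a methylene group, with O3 as the carbonyl oxygen. On the diene side the reacting atoms carry the same groups in every member. On the aldehyde side the reacting atoms carry the same hydrogen and a methylene group at C7, and the variation starts one atom out from there.

What happens to these atoms as drawn? The difluoromethyl member reads `C1C[C:6](=[CH2:2])[C:8]1=[CH2:4].FC(F)C[CH:7]=[O:3]>>FC(F)C[C@H:7]1[CH2:4][C:8]2=[C:6](CC2)[CH2:2][O:3]1`. Two bonds form, C4-C7 and C2-O3. In the same step C7-O3 drops to a single bond, C4-C8 and C6-C2 drop to single bonds, and C8-C6 rises to a double bond. The new ring holds six atoms: C2, O3, C7, C4, C8 and C6. It stays fused to the ring of four carbons. The other three members make and break the same bonds, and in each of them the reacting atoms form a ring of six atoms at the transition state.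

What differs from member to member? Only the chain on C7 differs, and the members fall into two pairs. In the first pair the heteroatom stands three bonds from C7. The difluoromethyl member has its two fluorines on the carbon beyond the methylene. The methoxymethyl member, with the aldehyde `COCC[CH:7]=[O:3]`, has an oxygen on that same outer carbon. In the second pair the heteroatom sits directly on the methylene beside C7, two bonds away. That atom is the oxygen of an ethoxy group in `CCOCC=O` and a single fluorine in `O=CCF`.

What order of barriers might one draw from those chains alone? The forecaster reasoned that the aldehyde alone would set the order. It reasoned that a more electron-poor C7 would give a lower barrier. The forecaster expected that the fluoro member would have the lowest barrier, with one strong acceptor placed as close as it could be. The forecaster thought that oxygen would withdraw less than fluorine but that the ethoxy member should still come second. The forecaster argued that inductive pull should fall off steeply with each added bond. It judged that two remote fluorines would activate less than one neighbouring oxygen and would leave the difluoromethyl member third. The forecaster expected that the methoxymethyl member would have the weakest pull of the set and the highest barrier.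

How high are the barriers? One convention comes ahead of the energies: unless the sentence names something else, read every energy as electronic energy at ωB97M-V/def2-TZVP on geometries from B3LYP-D3(BJ)/def2-SVP in the gas phase and every barrier as measured from the separated molecules. The blind forecast that the barriers would rise in the order the fluoro member, the ethoxy member, the difluoromethyl member and the methoxymethyl member holds as far as the calculation tells them apart: in rising order of the barrier in electronic energy above the separated molecules at ωB97M-V/def2-TZVP//B3LYP-D3(BJ)/def2-SVP in the gas phase: the fluoro member, 21.5 kcal/mol; the difluoromethyl member, 23.2 kcal/mol, and the ethoxy member, 23.4 kcal/mol, about the same; the methoxymethyl member, 27.3 kcal/mol. Across the four, the calculation gives a range of 5.8 kcal/mol between the lowest and the highest value of the barrier in electronic energy above the separated molecules at ωB97M-V/def2-TZVP//B3LYP-D3(BJ)/def2-SVP in the gas phase in the series. Beside it stands a range of 7.1 kcal/mol between the lowest and the highest value of the barrier in electronic energy above the separated molecules at B3LYP-D3(BJ)/def2-SVP in the gas phase in the series.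

How long are the two new bonds at the saddle point? On the oxygen side of the ring, in rising order of the length of C2-O3 at the transition state: the methoxymethyl member, 2.05 Å; the difluoromethyl member, 2.09 Å, and the ethoxy member, 2.09 Å, and the fluoro member, 2.11 Å, about the same. The carbon side comes out in two pairs of values. The first pair of aldehydes shows a C4-C7 distance of 1.97 Å at the transition state of the difluoromethyl member and a C4-C7 distance of 1.99 Å at the transition state of the methoxymethyl member. The second pair shows a C4-C7 distance of 1.96 Å at the transition state of the ethoxy member and a C4-C7 distance of 1.95 Å at the transition state of the fluoro member.

How far has each bond come by that point? A word on the measure comes ahead of the answer: by bond order is meant the Wiberg bond order in the IAO basis, at B3LYP-D3(BJ)/def2-SVP. Take the chains with the heteroatom three bonds from C7. Here C4-C7 has made 52% of its change in bond order at the transition state of the difluoromethyl member, and C2-O3 has made 34% of its change in bond order. In the chain that ends in a methoxy group, C4-C7 has made 52% of its change in bond order at the transition state of the methoxymethyl member, and C2-O3 has made 37% of its change in bond order. Now the two chains with the heteroatom on the methylene beside the carbonyl. With the oxygen there, C4-C7 has made 53% of its change in bond order at the transition state of the ethoxy member, and C2-O3 has made 35% of its change in bond order. With the fluorine there, C4-C7 has made 53% of its change in bond order at the transition state of the fluoro member, and C2-O3 has made 34% of its change in bond order. On the position of the saddle point along the path, the transition state is central in all four members.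

One quantity remains, the energy between the two sides of the reaction. The calculation arrives at a reaction energy for the difluoromethyl member of -25.2 kcal/mol in electronic energy between the separate, relaxed molecules of the two sides at ωB97M-V/def2-TZVP//B3LYP-D3(BJ)/def2-SVP in the gas phase. The other chain of that pair brings a reaction energy for the methoxymethyl member of -21.9 kcal/mol in electronic energy between the separate, relaxed molecules of the two sides at ωB97M-V/def2-TZVP//B3LYP-D3(BJ)/def2-SVP in the gas phase. Turning to the second pair, the ethoxy chain brings a reaction energy for the ethoxy member of -24.4 kcal/mol in electronic energy between the separate, relaxed molecules of the two sides at ωB97M-V/def2-TZVP//B3LYP-D3(BJ)/def2-SVP in the gas phase. Beside these stands a reaction energy for the fluoro member of -26.2 kcal/mol in electronic energy between the separate, relaxed molecules of the two sides at ωB97M-V/def2-TZVP//B3LYP-D3(BJ)/def2-SVP in the gas phase. Does the reaction energy go along with the barrier here? Among the four members, in every pair that differs in both, the lower barrier in electronic energy above the separated molecules at ωB97M-V/def2-TZVP//B3LYP-D3(BJ)/def2-SVP in the gas phase goes with the lower reaction energy between the separate, relaxed molecules of the two sides; in one further pair the barrier differs though the reaction energy does not.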